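Let us put the step on the board, `CC(=O)[C:8]1=[CH:12][CH2:13][CH2:3][CH:4]=[C:5]1C.N#C/[CH:6]=[CH:7]/C#N>>CC(=O)[c:8]1[cH:12][cH:13][cH:3][cH:4][c:5]1C.N#C[CH2:6][CH2:7]C#N`, and start with the bonds: H13-C6 and H3-C7 have to form, while H13-C13 and C3-H3 have to break. The step drawn here, read from left to right, is a transfer of two hydrogens from a dihydroarene to an alkene, drawn as one step. Partner A is `CC(=O)[C:8]1=[CH:12][CH2:13][CH2:3][CH:4]=[C:5]1C`, which bears H13, C3, H3, C4, C5, C8, C12 and C13, and partner B is `N#C/[CH:6]=[CH:7]/C#N`, which bears C6 and C7.

Partner A has a six-membered ring, with an acetyl group on C8 and a methyl group on C5. H13 is on C13 and H3 is on C3, and these two carbons are bonded to each other. C12 and C4 lie between them and the two substituted carbons. Partner B has C6 and C7 joined by a double bond, with a cyano group on each. H13 goes to C6 and H3 goes to C7, so each carbon of that double bond receives one hydrogen. In the drawn products C6-C7 drops to a single bond, and partner A leaves as a benzene ring bearing the same two groups.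

The questions on the board are these. Do the two hydrogens travel as a pair, or does one cross over first? How far has each bond come at the top of the path? Which partner gives up electrons on the way? And what does the climb cost?

Take the geometry to begin with. The bonds to be broken start out with H13-C13 measuring 1.11 Å at the reactant end of the path and C3-H3 measuring 1.10 Å. In the optimised saddle point we find 1.48 Å for H13-C6 and 1.50 Å for H3-C7 and 1.30 Å for H13-C13 and 1.27 Å for C3-H3 at the transition state. The hydrogens land in the product with H13-C6 measuring 1.10 Å at the product end of the path and H3-C7 measuring 1.10 Å.

Now the timing of the pair. The path has a single stage. Along the path H13-C6 and H3-C7 change together, and along the path H13-C13 and C3-H3 change together.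

To put a scale on each bond we turn to bond orders, and charges are IAO charges and bond orders are Wiberg bond orders in the IAO basis, at B3LYP-D3(BJ)/def2-SVP. H13-C6 has made 40% of its change in bond order at the transition state, and H3-C7 has made 37% of its change in bond order. On the breaking side, H13-C13 has made 41% of its change in bond order, and C3-H3 has made 40% of its change in bond order. On average the four forming and breaking bonds stand at 40% of their change in bond order, and the calculation assigns the structure a synchronicity of 0.98 at the transition state. Where does that place the saddle point between the two ends of the path? This is an early transition state.

Which way does the charge go? Partner A has given up 0.29 e of charge at the transition state, and partner B has taken up 0.29 e of charge at the transition state. Turning to the frontier orbitals, the gap from the HOMO of partner A to the LUMO of partner B at B3LYP-D3(BJ)/def2-SVP, 2.8 eV, is smaller than the gap from the HOMO of partner B to the LUMO of partner A at B3LYP-D3(BJ)/def2-SVP, 6.9 eV.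

Now for the height of the climb. What follows is electronic energy at ωB97X-D/def2-TZVP on geometries from B3LYP-D3(BJ)/def2-SVP in the gas phase, with each barrier counted from the separated molecules, wherever nothing else is named. On that footing the step has a barrier of 28.2 kcal/mol in electronic energy above the separated molecules at ωB97X-D/def2-TZVP//B3LYP-D3(BJ)/def2-SVP in the gas phase. How is the climb shared out between bending the partners and their attraction for each other? The 32.3 kcal/mol of electronic energy to distort partner A, the 12.0 kcal/mol of electronic energy to distort partner B and the electronic interaction energy of -24.7 kcal/mol between them add up to the barrier of 19.6 kcal/mol in electronic energy above the separated molecules at B3LYP-D3(BJ)/def2-SVP in the gas phase.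

Where does the step end? It closes with a reaction energy that comes to -38.5 kcal/mol in electronic energy between the separate, relaxed molecules of the two sides at ωB97X-D/def2-TZVP//B3LYP-D3(BJ)/def2-SVP in the gas phase.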